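Start with what sits on the reacting atoms in `[H]/[N:4]=[CH:1]/C[C:8](C)([C:2]#C)[OH:5]>>C#[C:2][CH:1](C[C:8](C)=[O:5])[NH2:4]`: the tertiary carbon C8 bears a methyl group, the hydroxyl oxygen O5 and the ethynyl group through C2, a methylene joins C8 to the imine carbon C1, and the imine nitrogen N4 carries one hydrogen. What changes in this step is this: a carbon-carbon bond forms, a hydrogen-nitrogen bond forms, a carbon-carbon bond breaks, a hydrogen-oxygen bond breaks, a carbon-oxygen single bond becomes a double bond and a carbon-nitrogen double bond becomes a single bond; the class of this step holds steps that start from one molecule, taken from a public data set and computed anew, that share one pattern of such changes with it. The class takes in which changing bonds share an atom and leaves out all else in a structure; in size the members go up to 10 non-hydrogen atoms. The reactant is one open-chain molecule, an imine at one end and a tertiary propargylic alcohol at the other. H5 is the hydroxyl hydrogen on O5. C2 is the internal carbon of the terminal alkyne, and C1 bears one hydrogen beside its double bond to N4. C8-C2 breaks and C1-C2 forms, a new bond from the alkyne carbon to the imine carbon. O5-H5 breaks and N4-H5 forms, a new bond from the nitrogen to the hydroxyl hydrogen. C8-O5 rises to a double bond, and C1-N4 drops to a single bond. At the saddle point C1, C2, C8, O5, H5 and N4 form a ring of six atoms. The product is an open-chain amino ketone: C1 now bears the ethynyl group, the amino nitrogen N4 and one hydrogen, N4 bears two hydrogens, and C8 is a carbonyl carbon with its methyl group. B3LYP-D3(BJ)/def2-SVP, gas phase, for energies, geometries and harmonic frequencies alike; in this class one molecule passes through the saddle point, and both barriers count from the minimum at the reactant end of the path. A barrier with zero-point energy is the electronic barrier plus the change in the energy that vibrations retain at absolute zero. In electronic energy the barrier is 47.6 kcal/mol, with zero-point energy 45.5 kcal/mol: this step's correction comes to -2.1 kcal/mol. 30 steps counted for the class: a median correction of -3.0 kcal/mol, four in five between -4.1 kcal/mol and -2.1 kcal/mol; this step's correction lies at the upper end of that range. Taking 3.0 kcal/mol off the electronic barrier of each of these steps gave the one with zero-point energy to within 1.1 kcal/mol in at least four cases in five: the margin to keep. Applied here the rule yields 44.6 kcal/mol, the calculation 45.5 kcal/mol; that leaves 0.9 kcal/mol, which is inside the margin.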